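Which bonds change in this step, and what stands at its reacting atoms? The reactant `COC[C@@:6]1(C)[O:1][O:5][O:2][CH2:9]1` bears a methyl group and a methoxymethyl group on C6, and its neighbour in the ring, C9, is a methylene carbon with two hydrogens; the products are `[O:2]=[CH2:9]` and `COC/[C:6](C)=[O+:1]\[O-:5]`. As drawn, from left to right, this step is a cycloreversion of a primary ozonide to a carbonyl oxide and a carbonyl compound. The ring of the reactant has five atoms, with O1, O5 and O2 in a chain between C6 and C9. Two bonds break, C6-C9 and O5-O2. O2-C9 rises to a double bond, and C9 leaves with O2 as formaldehyde. C6-O1 rises to a double bond, which gives O1 a positive formal charge. O5, now the end atom of the chain, carries a negative formal charge. C6 is a stereocentre in the reactant and has three neighbours in the product. One level serves throughout, B3LYP-D3(BJ)/def2-SVP, and the energies are electronic; as its zero a barrier has the reactant at its lowest located minimum; every structure stays as optimised in the gas phase; a solvent model changes the energy alone. For this step a barrier of 15.5 kcal/mol in the gas phase stands beside one of 14.0 kcal/mol in a conductor-like polarizable continuum model of toluene: a change of -1.5 kcal/mol. Looking at all 32 counted steps of this class, eight of ten shifts lie from -1.8 kcal/mol to -1.2 kcal/mol, around a median of -1.6 kcal/mol; this step belongs to those counted and lies within that span. If a further step of this class is in question, take 1.6 kcal/mol off its barrier in the gas phase to estimate the one in the conductor-like model of toluene; that estimate has a margin of 0.4 kcal/mol, the farthest that the span runs from its median; no error of a continuum model is in that margin, only the spread of the shift. With this step's own numbers the rule reads 15.5 kcal/mol less 1.6 kcal/mol, or 13.9 kcal/mol; the calculation in the conductor-like model of toluene gives 14.0 kcal/mol, so that 0.1 kcal/mol lies between the two, inside the margin; with nothing taken off the gap would be 1.5 kcal/mol.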